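The forecaster saw the substrate, the methyl radical, the product and the bonds that change, and it saw no number from any calculation. The height of the barrier and the lengths at the transition state lay outside its view. The reaction as drawn is `CON(Cc1ccccc1)/C=C\C(c1cc[cH:7][cH:3][c:6]1OC)=O.[CH3:8]>>CO[C:6]1[C@H:3]([CH3:8])[CH:7]=CC=C1C(=O)/C=C\N(OC)Cc1ccccc1`. As drawn, the step is an attack of a small carbon radical on a ring carbon of a six-membered aromatic ring.

In the substrate, the six-membered ring carries a methoxy group on C6 and the acyl chain on the neighbouring ring carbon. C3 bears a hydrogen and stands between C6 and C7. The one bond drawn as new is C3-C8, and no bond breaks.

The forecaster reasoned that the ring's loss of its aromatic character would be the main source of the intrinsic barrier. It reasoned that the unpaired electron of the adduct would spread onto C6, C7 and, mistakenly, the ring carbon bearing the acyl group (that carbon is meta to C3, and the third site is in fact the CH para to C3). The forecaster judged that this spread should lower the barrier a little. It thought that the acyl-substituted ring should also help modestly. Joining two species into one should cost much entropy, and the forecaster expected that cost to dominate the free energy barrier. The forecaster reasoned that an exothermic addition to an arene should have an early transition state. It expected the forming bond to be long there, with the methyl group only slightly pyramidalized.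

For the energies, values are gas-phase free energy (298 K and 1 atm, low modes treated after Grimme), counted from the separated molecules. Structures and energies were obtained with a neural network potential named OrbMol v2.

This step comes out with a barrier of 19.8 kcal/mol. The blind guess of 16.0 kcal/mol for the barrier lies 3.8 kcal/mol under the calculated value. Setting the two sides of the step against each other, the calculation shows a -3.7 kcal/mol reaction energy, between the separate, relaxed molecules of the two sides. The path began from a single initial conformer.

The geometry comes next, beginning with the two ring bonds at C3. The bond toward the methoxy-bearing carbon appears with a C6-C3 length of 1.39 Å in the path's first minimum, C6-C3 at 1.42 Å at the saddle point and C6-C3 at 1.50 Å at the product end. The ring bond on the other side of C3 has C3-C7 of length 1.39 Å at the path's start, C3-C7 at 1.42 Å at the saddle and C3-C7 at 1.50 Å at the product end of the path. For the bond that forms, the optimised structures have C3-C8 at 1.54 Å at the end of the path and C3-C8 at 2.16 Å at the saddle point. The guess of 2.27 Å for C3-C8 is 0.11 Å longer than the calculated value. The potential approximates ωB97M-V in def2-TZVPD. The energy of the separated reactants was raised by four tenths of a kcal/mol, a shift fitted to DFT on similar steps.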